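`CC(C)[SiH2:1][C:3](C)=[O:2]`

Starting at silicon: Si1 carries two hydrogens and an isopropyl group, joined through its central carbon, which bears two methyl groups. The fourth bond of Si1 goes to C3. C3 is the carbonyl carbon of an acetyl group, with a methyl group on it and a double bond to O2. O2 carries nothing else. Si1 and O2 both sit on C3 and share no bond with each other. The reaction as drawn is `CC(C)[SiH2:1][C:3](C)=[O:2]>>CC(C)[SiH2:1][O:2][C:3]C`. The starting molecule is a ketone with silicon on one side of its carbonyl carbon and a methyl group on the other. Silicon moves from carbon to oxygen: Si1-O2 forms, Si1-C3 breaks, and C3-O2 drops to a single bond. In the product O2 bears the silicon, and C3 is a carbene carbon with two bonds, one to its methyl group and one to O2.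

48 reactions that we have computed ourselves make up a card (a summary in numbers, counted over reactions of one class) of this reaction's class: each is, as drawn, a 1,2-shift of silicon from carbon to oxygen in an acylsilane; all of them start from an acylsilane with three hydrogens or three methyl groups on silicon, or an acetylsilane with two hydrogens and a carbon group on silicon. All energies here are electronic, at ωB97M-V/def2-TZVP//B3LYP-D3(BJ)/def2-SVP in the gas phase, and a barrier is measured from the minimum at the reactant end of the path. 29.3 kcal/mol is the card's median barrier, and 27.7 kcal/mol to 30.5 kcal/mol holds eight of ten of its barriers. As an estimate for a member left out, the median of the others has a mean absolute error of 0.9 kcal/mol; for 85% of the members it lies within two kcal/mol. For this reaction the estimate, the median of the other members, is 29.3 kcal/mol. For this reaction the calculation gives a barrier of 29.2 kcal/mol. That lies inside the span of the card's middle eight tenths. The estimate missed by 0.1 kcal/mol, too high; that is smaller than the card's mean error of 0.9 kcal/mol. At the saddle point, for Si1-O2 eight of ten of the card's reactions have 1.81 Å to 1.89 Å, the card estimates 1.84 Å, and the calculation gives 1.84 Å; for Si1-C3 eight of ten of the card's reactions have 2.04 Å to 2.09 Å, the card estimates 2.06 Å, and the calculation gives 2.06 Å.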